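`[H]/N=[C:6](\C)[CH:8]1[C:2](=O)[CH2:3]1`

C2-C3, the bond between the carbonyl carbon and the methylene carbon of a three-membered ring, is one of the two bonds that the opening step breaks. The starting molecule is `[H]/N=C(\C)C1CC1=O`, with labels `[H]/N=[C:6](\C)[CH:8]1[C:2](=O)[CH2:3]1`. Its ring is made of C8, C2 and C3: C2 carries the carbonyl oxygen, C3 is a methylene carbon, and C8 carries one hydrogen and the side chain. The side chain is attached at C6, an imine carbon that is double-bonded to a nitrogen bearing one hydrogen and also holds a methyl group. C6 has no bond to C2 in this structure; C8 stands between them.

What changes in the first step? In step 1 C2-C6 forms and C2-C3 and C6-C8 break. The product is `[H]/N=C(\C)C(=O)C=C`, with labels `[H]/N=[C:6](\C)[C:2](=O)[CH:8]=[CH2:3]`. Read off the drawing, the three-membered ring has opened and the molecule is an open chain. In the reactant the imine group stands on C8; in the product it stands on the carbonyl carbon C2, which keeps its bond to C8. C8-C3, drawn single in the reactant, rises to a double bond in the product, and C3 becomes the terminal methylene carbon of a vinyl group. No hydrogen changes its carbon in this step: C8 bears one hydrogen and C3 two on both sides. The imine unit itself, the carbon-nitrogen double bond with its methyl group, is drawn alike on both sides.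

At the saddle point of this step the reacting atoms form a ring of four atoms. How long are the three changing contacts there? The optimised structure has C2-C3 at 2.43 Å and C6-C8 at 2.06 Å and C2-C6 at 2.31 Å at the saddle point of step 1. How much bonding does each of them hold in that picture? The bond orders are of Wiberg's kind, in the IAO basis and the charges are IAO charges, at B3LYP-D3(BJ)/def2-SVP on the data set's geometries. The two breaking bonds appear as C2-C3 with a bond order of 0.15 at the saddle point of step 1 and C6-C8 with a bond order of 0.32. The forming bond appears as C2-C6 with a bond order of 0.21, and the fourth side of the ring as C8-C3 with a bond order of 1.38.

The reactant of the second step is the molecule just described, `[H]/N=[C:6](\C)[C:2](=O)[CH:8]=[CH2:3]`. Our convention, and no finding, settles which of several like atoms carries a label into the next step; apart from that an atom keeps its label through the whole chain. Which bonds change now? In step 2 C6-C3 forms and C2-C6 breaks. In the reactant C2, C8 and C3 make up a three-carbon unit, with the imine carbon C6 attached at C2 and the methylene carbon C3 at the other terminus. The product is `[H]/N=C(\C)CC=C=O`, with labels `[H]/N=[C:6](\C)[CH2:3][CH:8]=[C:2]=O`. In it C6 is bonded to C3, which is a saturated methylene carbon placed between the imine carbon and C8. C2 has two neighbours, C8 and the oxygen, and is double-bonded to each, which makes a ketene group. Between the two drawings C2-C8 rises to a double bond, and C8-C3 drops to a single bond. In the reactant the imine group stands on C2; in the product it stands on C3. The hydrogen count on C8 and on C3 is unchanged between the two sides of this step, and neither side holds a ring.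

At the saddle point of the second step the reacting atoms form a ring of four atoms as well. Where does C6 stand between its two partners? The computed geometry shows C6-C3 at 2.21 Å and C2-C6 at 2.07 Å at the saddle point of step 2. The forming and the breaking bond appear as C6-C3 with a bond order of 0.40 and C2-C6 with a bond order of 0.38. Within the three-carbon unit the calculation finds C2-C8 with a bond order of 1.45 and C8-C3 with a bond order of 1.33. From the first structure to the last, by the labels: C6-C3 is there at the end and was not at the start; C2-C3 and C6-C8 were there at the start and are not at the end; C2-C6 forms and breaks again on the way. How high are the two barriers, and where do the three molecules lie?

The energies open with a group of statements on what kind they are, whose they are and how the two steps were joined. What is given here are electronic energies, without zero-point or thermal corrections, at B3LYP-D3/TZVP in the gas phase, and a barrier counts from the molecule before its step, optimised on its own. The energies are the RGD1 data set's own, at B3LYP-D3/TZVP; the set tied each saddle point to its reaction by a trained classifier and reports no path followed from any of them at a DFT level; bond orders and charges are ours, at B3LYP-D3(BJ)/def2-SVP on its geometries. The data set lists step 1 in the opposite direction: there the side told here as the reactant is listed as the product, and the barrier told here is counted from the data set's own energies of the saddle point and of that side. The data set computed each step by itself, as a separate entry. Laying them end to end is our doing: one entry's product is the next entry's reactant, and its energies in the two entries agree within 0.05 kcal/mol. Nothing in the numbers says that a molecule would take this road. The profile in kcal/mol, heights counted from the starting molecule: step 1, a barrier of 62.2 to a saddle point at 62.2, product at -22.0; step 2, a barrier of 81.3 to a saddle point at 59.3, product at -18.4.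

The second group of statements says where the barriers and heights of this chain of steps stand. Judged by electronic energy, step 2 is the slowest step of this chain: its barrier, 81.3 kcal/mol, is the largest, and it is also the largest rise to any later saddle point. The slowest step of this chain is not its highest point: step 2 has the largest barrier, and the highest point is the saddle point of step 1. As to the closing molecule, the end of this chain lies 18.4 kcal/mol below the starting molecule. The product of step 1 lies 22.0 kcal/mol below the starting molecule; step 2's barrier is 81.3 kcal/mol; so its saddle point lies 59.3 kcal/mol above the starting molecule. Finally, no point of this chain lies higher than the saddle point of step 1, 62.2 kcal/mol above the starting molecule.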